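Student: How do I work out what happens when the carbon-oxygen bond of ethanol adds across an aminoenol, and how high the barrier is?

Let me put it as a proper problem. Take the reaction `C[CH2:9][OH:7].N/[CH:1]=[CH:6]\O>>C[CH2:9][CH:6](O)[CH:1](N)[OH:7]`. The level is B3LYP-D3/TZVP in the gas phase and the energies are given in electronic energy, unless something else is named; a barrier is counted from the separate reactants, each as the data set optimised it on its own. The energies are the RGD1 data set's own, at B3LYP-D3/TZVP; the set assigned the saddle point to this reaction with a trained classifier and reports no path followed from it at a DFT level; bond orders and charges are ours, at B3LYP-D3(BJ)/def2-SVP on the data set's geometries. Wanted are the barrier and the three distances C9-C6, O7-C1 and C9-O7 at the transition state.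

Begin with the reactants as drawn. In `C[CH2:9][OH:7]` the methylene carbon C9 carries the hydroxyl oxygen O7. In `N/[CH:1]=[CH:6]\O` the carbon C1 bears the amino group, C6 bears a hydroxyl group, and a double bond joins the two carbons.

Now read the product, `C[CH2:9][CH:6](O)[CH:1](N)[OH:7]`. There C9 is attached to C6, and O7 is attached to C1, while C9 and O7 have no bond between them. So C9-C6 forms, O7-C1 forms, C9-O7 breaks, and C6-C1 drops to a single bond. The hydrogen on O7 stays where it is, so the hydroxyl group is handed over whole and the ethyl group goes to the other carbon.

What kind of transition state does that call for? The four reacting atoms C9, O7, C1 and C6 close a ring of four atoms. The next question is how long the three changing contacts are in that ring. The saddle point shows lengths of 2.25 Å for C9-C6 and 2.17 Å for O7-C1 and 2.17 Å for C9-O7 at the transition state.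

How far has each bond changed at those distances? A word on definitions: charges are IAO charges and bond orders are Wiberg bond orders in the IAO basis, at B3LYP-D3(BJ)/def2-SVP on the data set's geometries. On the two new bonds: C9-C6 has made 42% of its change in bond order at the transition state, and O7-C1 has made 27% of its change in bond order. On the bond of ethanol: C9-O7 has made 59% of its change in bond order. What about the bond between the two alkene carbons? The calculation gives a bond order of 1.36 for C6-C1. Where does the saddle point stand between the two sides? As an overall figure, the three forming and breaking bonds have made 43% of their change in bond order on average, and the transition state is central.

Does charge gather on the hydroxyl group while it sits between two carbons? The calculation gives -0.77 e on O7 at the transition state and -0.10 e on C9.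

Now the main question: how high is the climb for this four-membered ring? The calculation gives a barrier of 77.1 kcal/mol in electronic energy at B3LYP-D3/TZVP in the gas phase (above the separate reactants, each as the data set optimised it on its own).

What does the trade of bonds yield overall? The calculation gives a reaction energy in electronic energy at B3LYP-D3/TZVP in the gas phase (between the molecules of the two sides, each as the data set optimised it on its own) that comes to -27.2 kcal/mol. And for the way back, the calculation gives a 104.3 kcal/mol reverse barrier in electronic energy at B3LYP-D3/TZVP in the gas phase (above the product as the data set optimised it on its own).

Answer: a barrier of 77.1 kcal/mol in electronic energy at B3LYP-D3/TZVP in the gas phase (above the separate reactants, each as the data set optimised it on its own); C9-C6 at 2.25 Å and O7-C1 at 2.17 Å and C9-O7 at 2.17 Å at the transition state.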